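`C=C([C:1](C)=[O:4])/[C:6](O)=[CH:5]\[OH:7]`

I start with the ring in which the bonds change. At the saddle point the reacting atoms close a ring of six: C1, O4, H7, O7, C5, C6. I walk around it to be sure of every link. The whole step is `C=C([C:1](C)=[O:4])/[C:6](O)=[CH:5]\[OH:7]>>C=C1[C:1](C)([OH:4])[C:6]1(O)[CH:5]=[O:7]`.

The reactant is `C=C([C:1](C)=[O:4])/[C:6](O)=[CH:5]\[OH:7]`. C1 is a ketone carbon and carries a methyl group and O4. C6 is an enol carbon that bears a hydroxyl group. C5 is its partner in the double bond and holds O7, and O7 holds H7. Both C1 and C6 hang on the same carbon, the one with the methylene end.

Now the changes. C6-C1 forms. C1 and C6 already share a neighbour, so a ring of three carbons closes in the product. O7-H7 breaks. O4-H7 forms. C6-C5 drops to a single bond. C5-O7 rises to a double bond. C1-O4 drops to a single bond. That leaves `C=C1[C:1](C)([OH:4])[C:6]1(O)[CH:5]=[O:7]`, with an aldehyde group on C6 and a new hydroxyl group on C1. Six changes, and I have them all.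

Next I need energies, and a convention for them: energies are given in electronic energy at B3LYP-D3(BJ)/def2-SVP in the gas phase, unless something else is named, and a barrier is counted from the minimum at the reactant end of the path. The geometries of the saddle point and of the minima on both sides come from B3LYP-D3(BJ)/def2-SVP. Every other level is a single point on those geometries.

How high is the climb, and how much does the number move from level to level? The calculation gives a barrier in electronic energy above the minimum at the reactant end of the path at B3LYP-D3(BJ)/def2-SVP in the gas phase that comes to 32.0 kcal/mol. Where does the path end? It ends with a reaction energy in electronic energy between the minima at the two ends of the path at B3LYP-D3(BJ)/def2-SVP in the gas phase that comes to 30.0 kcal/mol.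

I take the next level by name. There the calculation gives a barrier in electronic energy above the minimum at the reactant end of the path at M06-2X/def2-TZVP//B3LYP-D3(BJ)/def2-SVP in the gas phase that comes to 31.3 kcal/mol. As for the shift, going from B3LYP-D3(BJ)/def2-SVP to M06-2X/def2-TZVP//B3LYP-D3(BJ)/def2-SVP, in electronic energy in the gas phase, moves the barrier, counted from the minimum at the reactant end of the path, by 0.7 kcal/mol, which counts as about the same. For the product side it gives a reaction energy in electronic energy between the minima at the two ends of the path at M06-2X/def2-TZVP//B3LYP-D3(BJ)/def2-SVP in the gas phase that comes to 25.4 kcal/mol.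

One level is left. Here the calculation gives a barrier in electronic energy above the minimum at the reactant end of the path at ωB97M-V/def2-TZVP//B3LYP-D3(BJ)/def2-SVP in the gas phase that comes to 30.3 kcal/mol, and for the two ends a reaction energy in electronic energy between the minima at the two ends of the path at ωB97M-V/def2-TZVP//B3LYP-D3(BJ)/def2-SVP in the gas phase that comes to 24.9 kcal/mol. As for the shift, going from B3LYP-D3(BJ)/def2-SVP to ωB97M-V/def2-TZVP//B3LYP-D3(BJ)/def2-SVP, in electronic energy in the gas phase, lowers the barrier, counted from the minimum at the reactant end of the path, by 1.7 kcal/mol.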